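`Fc1cc(F)cc([C:2]#[C:7][CH2:5][B:3]2OCCO2)c1.[CH2:9]=[O:8]`

The ring to keep in view has six atoms, C2, C7, C5, B3, O8 and C9, spread over the two molecules on the left of this reaction: `Fc1cc(F)cc([C:2]#[C:7][CH2:5][B:3]2OCCO2)c1.[CH2:9]=[O:8]>>Fc1cc(F)cc([C:2](=[C:7]=[CH2:5])[CH2:9][O:8][B:3]2OCCO2)c1`.

The step drawn here, read from left to right, is a propargylboration of an aldehyde, in which the far end of the triple bond takes the carbonyl carbon over a ring of six.

The larger molecule on the left is an internal alkyne. C2 is the alkyne carbon bearing the aryl group, a phenyl ring with fluorine at both meta positions. C7 is the other alkyne carbon, joined to the methylene carbon C5, and C5 carries the boron B3. The boron belongs to a cyclic ester of ethylene glycol, a five-membered ring made of two carbons, two oxygens and the boron. The partner is formaldehyde, with C9 as its carbon and O8 as its oxygen.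

The right side is one molecule, an allene and a borate ester at once. Its terminal methylene is C5, and its other allene end, C2, carries the aryl group and the methylene C9. Two bonds are new: C2-C9 joins the aldehyde carbon to the aryl-bearing carbon, and B3-O8 joins the boron to the aldehyde oxygen. One bond is gone: C5-B3. The boron has one carbon and two oxygens on the left and three oxygens on the right. C7-C5 rises to a double bond. C2-C7 is triple on the left and double on the right. O8-C9 drops to a single bond.

A reaction energy here is the product side's energy less the reactant side's, taken between the separate, relaxed molecules of the two sides; throughout this class two molecules become one; everything here is at B3LYP-D3(BJ)/def2-SVP in the gas phase, the geometries and harmonic frequencies too. This step's reaction energy: -48.9 kcal/mol in electronic energy, -44.6 kcal/mol with zero-point energy; the correction is +4.3 kcal/mol. Every vibration keeps some energy even at absolute zero, its zero-point energy, and the correction is the change of that energy; one molecule made from two has more vibrations than the two had together. Whatever the class, over 30,156 computed steps in which two molecules become one, the largest with 28 non-hydrogen atoms, the corrections have their median at +4.5 kcal/mol; +3.4 kcal/mol to +5.6 kcal/mol holds four in five; so the rule by the count of molecules reads, for a step of no known class: its electronic reaction energy plus 4.5 kcal/mol, with 1.1 kcal/mol as the margin. That margin comes from the classes counted, most of them cycloadditions, and holds less often outside them. Within the class, over 48 counted steps, the correction has its median at +3.8 kcal/mol; +3.1 kcal/mol to +4.3 kcal/mol holds four of five; this step lies at the upper end of that range. With the class known, add 3.8 kcal/mol to a further step's electronic reaction energy to get the one with zero-point energy, with a margin of 0.7 kcal/mol (how far that range reaches from its median: at least four in five of the counted steps stay within that margin); the two margins come from how far the corrections scatter; the error of the level itself is in neither. Worked on this step, the rule by the count of molecules gives -44.4 kcal/mol; the calculation has -44.6 kcal/mol; the two lie 0.2 kcal/mol apart, inside the count's margin of 1.1 kcal/mol. Worked with the class's median, -48.9 kcal/mol plus 3.8 kcal/mol comes to -45.1 kcal/mol, which lies 0.5 kcal/mol from the computed -44.6 kcal/mol, inside the class's margin of 0.7 kcal/mol; the nearer estimate is the one by the count of molecules.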